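The ring of atoms in which the bonds change is built from the two molecules of this reaction: `Br[C:1](=[CH2:4])[CH:3]=[O:8].C1C[CH:2]=[CH:7]O1>>Br[C:1]1=[CH:3][O:8][C@@H:2]2CCO[C@@H:7]2[CH2:4]1`. The step drawn here, read from left to right, is a hetero-Diels-Alder reaction of a heterodiene with an alkene. The heterodiene `[CH2:4]=[C:1](Br)[CH:3]=[O:8]` is a chain of four heavy atoms: a terminal methylene carbon, C4, is double-bonded to C1, which bears the bromine; C1 is singly bonded to C3, a carbon with one hydrogen, and C3 is double-bonded to the aldehyde oxygen O8. The alkene `[CH:2]1=[CH:7]OCC1` is a five-membered cyclic ether whose ring double bond joins C7 and C2. C7 bears the ring oxygen and one hydrogen; C2 bears a ring methylene group and one hydrogen. At the saddle point C4, C1, C3, O8, C2 and C7 make up a ring of six reacting atoms, in the endo arrangement. Two bonds form: C4-C7 forms between the methylene end of the heterodiene and the oxygen-bearing alkene carbon, and O8-C2 forms between the aldehyde oxygen and the other alkene carbon. C4-C1 drops to a single bond, C3-O8 drops to a single bond, C7-C2 drops to a single bond, and C1-C3 rises to a double bond. The product `Br[C:1]1=[CH:3][O:8][C@@H:2]2CCO[C@@H:7]2[CH2:4]1` has a new six-membered ring holding one oxygen, fused to the five-membered ring at C7 and C2; C2 now bears O8, and C7 bears C4. One level throughout, B3LYP-D3(BJ)/def2-SVP, geometries and harmonic frequencies included; 298.15 K, ideal gases at 1 atm each; in this class two molecules meet at the saddle point; each barrier is taken from the separated molecules. Three terms lead from the electronic barrier to the free energy of activation: zero-point energy, thermal enthalpy, and minus the temperature times the entropy, each as a change. +14.9 kcal/mol: that is the correction of this step, whose barrier is 17.0 kcal/mol in electronic energy and 31.9 kcal/mol in free energy. +14.2 kcal/mol is the entropy term by itself: where two molecules moved and turned freely, one unit does so at the saddle point, and the rest has become vibration. 153 steps of the class are counted: their median correction is +14.6 kcal/mol, and four of five run from +13.8 kcal/mol to +15.5 kcal/mol; this step's correction lies inside that range. Adding 14.6 kcal/mol to the electronic barrier of each of these steps gave the one in free energy to within 0.9 kcal/mol in at least four cases in five: the margin to keep. Here: 31.6 kcal/mol by the sum, 31.9 kcal/mol by the calculation: 0.3 kcal/mol apart, inside the margin. B3LYP-D3(BJ)/def2-SVP puts this step's electronic barrier too low: on the same geometries ωB97M-V/def2-TZVP gives 24.9 kcal/mol.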